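Start with what the drawing shows: `CS/[CH:6]=[CH:1]/[CH:5]=[CH2:4].Fc1cccc([CH:2]=[O:7])c1>>CS[C@H:6]1[CH:1]=[CH:5][CH2:4][C@H:2](c2cccc(F)c2)[O:7]1`. The diene `[CH2:4]=[CH:5]/[CH:1]=[CH:6]/SC` carries a methylthio group on C6, and its other end, C4, is a bare methylene end. The partner is an aromatic aldehyde, `[O:7]=[CH:2]c1cccc(F)c1` in one member and `[O:7]=[CH:2]c1ccccc1Cl` in the other, with the carbonyl carbon C2 bearing the aryl ring and O7 as the carbonyl oxygen. Two bonds form, C4-C2 and C6-O7, and the product `CS[C@H]1C=CC[C@H](c2cccc(F)c2)O1` is a six-membered ring with one oxygen in it.

The one change lies in the group on C2. That ring sits next to a reacting atom, and the halogen stands out on the ring in both members. In the 2-chlorophenyl member, chlorine stands on the ring carbon next to the one that bears C2. In the 3-fluorophenyl member, fluorine has one ring carbon between it and the carbon that bears C2.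

The forecaster reasoned that both halogens would pull electron density out of the ring and speed the reaction. It reasoned that fluorine would act on C2 only through an inductive pull weakened by distance. The forecaster thought that chlorine would pull harder at C2 from its closer seat. It argued that the ortho chlorine would twist the aldehyde group partly out of the ring plane and make the carbonyl carbon more electrophilic, but it was mistaken about the twist, since the free aldehyde is essentially planar, with its oxygen turned away from the chlorine. The forecaster judged that the ortho position would bring only a small penalty from the incoming diene. The forecaster expected the 2-chlorophenyl member to have the lower barrier, and it also guessed a size for the gap.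

Unless the sentence names something else, read every energy as electronic energy at ωB97M-V/def2-TZVP on geometries from B3LYP-D3(BJ)/def2-SVP in the gas phase and every barrier as measured from the separated molecules. The members are compared by their exo transition states, and the endo ones are left out. The blind forecast that the 2-chlorophenyl member would have the lower barrier holds: the barrier in electronic energy above the separated molecules at ωB97M-V/def2-TZVP//B3LYP-D3(BJ)/def2-SVP in the gas phase for the 3-fluorophenyl member, 22.1 kcal/mol, is higher than that for the 2-chlorophenyl member, 20.3 kcal/mol. As to the size of the gap, the blind forecast of 1.2 kcal/mol for the gap by which the 2-chlorophenyl member would lie below the other, both barriers taken in electronic energy above the separated molecules at ωB97M-V/def2-TZVP//B3LYP-D3(BJ)/def2-SVP in the gas phase, came out 0.6 kcal/mol too small, which counts as a hit. For the pair as drawn, the barrier in electronic energy above the separated molecules at ωB97M-V/def2-TZVP//B3LYP-D3(BJ)/def2-SVP in the gas phase of the 3-fluorophenyl member lies 1.8 kcal/mol above that of the 2-chlorophenyl member.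

Now the transition states. The aryl ring hangs on C2. The bond to ask about next is C4-C2, and then C6-O7. The bond orders are of Wiberg's kind, in the IAO basis, at B3LYP-D3(BJ)/def2-SVP. The two members are about the same in the C4-C2 distance, the C6-O7 distance, the share of its change in bond order that C4-C2 has made and the share of its change in bond order that C6-O7 has made, all at the transition state. Within each member, at the transition state of the 2-chlorophenyl member, C6-O7 is less advanced than C4-C2, and at the transition state of the 3-fluorophenyl member, C4-C2 is further along than C6-O7. As for the place on the path, the transition state is central in both members.

The step ends in the ring product, and the reaction energy in electronic energy between the separate, relaxed molecules of the two sides at ωB97M-V/def2-TZVP//B3LYP-D3(BJ)/def2-SVP in the gas phase for the 3-fluorophenyl member, -27.4 kcal/mol, is higher than that for the 2-chlorophenyl member, -29.1 kcal/mol. Last comes the second pair of barriers, where the barrier in electronic energy above the separated molecules at B3LYP-D3(BJ)/def2-SVP in the gas phase for the 3-fluorophenyl member, 17.9 kcal/mol, is higher than that for the 2-chlorophenyl member, 16.0 kcal/mol.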